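`COc1ccc(/[N:9]=[C:8](\C)[O:2][C:7](C)=O)cc1`

Note to self on this acyl shift from O2 to N9. The forecaster could see the two structures, the bonds that change, the level, the medium and what was asked. It could see no number from the calculation.

Start with what is drawn. The reactant is `COc1ccc(/[N:9]=[C:8](\C)[O:2][C:7](C)=O)cc1`. N9 carries the methoxy-substituted ring and a double bond to C8, C8 carries a methyl group and O2, and O2 carries the acetyl carbon C7. The product is `COc1ccc([N:9]([C:8](C)=[O:2])[C:7](C)=O)cc1`. In it N9 carries the ring, C8 and C7, while C8 and C7 each carry a methyl group and a carbonyl oxygen. The oxygen on C8 is O2. Four bonds are involved: N9-C7 forms, O2-C7 breaks, C8-O2 rises to a double bond and C8-N9 drops to a single bond. N9, C8, O2 and C7 lie along one chain, so the acetyl carbon can move from O2 to N9 inside the one molecule.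

How high is the top of this path, how long are the two bonds to C7 up there, and where on the path does the top sit? The forecaster reasoned that N9 would attack C7 while O2-C7 would break. It pictured a cyclic arrangement with C7 partly bonded to both N9 and O2. That arrangement should cost energy, the forecaster argued, and C7 would have to become roughly tetrahedral at the top. The forecaster expected the stable product and the nucleophilic nitrogen to keep the cost from becoming extreme. It also thought the methoxy group would push electron density onto N9 and ease the climb somewhat. For the geometry, the forecaster expected a somewhat long N9-C7 bond at the top. It expected O2-C7 to be stretched from its ester value. It concluded that the transition state would be central, given a clearly favourable product and bonding changes that should be mid-course at the saddle.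

Now the calculation, energies first. What follows is electronic energy at ωB97X-D/def2-SVP on geometries from B3LYP-D3(BJ)/def2-SVP in the gas phase wherever nothing else is named, with each barrier counted from the reactant at its lowest located minimum. The step as a whole comes with a reaction energy of -16.3 kcal/mol in electronic energy between the separate, relaxed molecules of the two sides at ωB97X-D/def2-SVP//B3LYP-D3(BJ)/def2-SVP in the gas phase. The climb comes out as a 19.3 kcal/mol barrier in electronic energy above the reactant at its lowest located minimum at ωB97X-D/def2-SVP//B3LYP-D3(BJ)/def2-SVP in the gas phase. The blind forecast of 30.0 kcal/mol for the barrier in electronic energy above the reactant at its lowest located minimum at ωB97X-D/def2-SVP//B3LYP-D3(BJ)/def2-SVP in the gas phase lies 10.7 kcal/mol over the calculated value.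

On to the geometry, beginning with the ester bond. The path opens with O2-C7 measuring 1.39 Å at the reactant end of the path. Next comes O2-C7 measuring 1.77 Å at the transition state. The forecast of 1.75 Å for O2-C7 is 0.02 Å shorter than the calculated value and counts as a hit.

Then the new bond to nitrogen, where the optimised saddle structure has N9-C7 measuring 1.90 Å. The forecast of 1.85 Å for N9-C7 is 0.05 Å shorter than the calculated value and counts as a hit. The shift ends with N9-C7 measuring 1.43 Å at the product end of the path.

For the electronic side, one convention to keep in mind: bond orders are Wiberg bond orders in the IAO basis and charges are IAO charges, at B3LYP-D3(BJ)/def2-SVP. For the three atoms around the transfer, the path opens with a charge of -0.32 e on N9 at the reactant end of the path, a charge of -0.33 e on O2 and a charge of 0.53 e on C7. The same atoms then carry a charge of -0.28 e on N9 at the transition state, a charge of -0.43 e on O2 and a charge of 0.50 e on C7.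

Bond orders come next. The two bonds to C7 show a bond order of 0.41 for N9-C7 and a bond order of 0.47 for O2-C7. The two bonds at C8 show a bond order of 1.31 for C8-O2 and a bond order of 1.50 for C8-N9. N9-C7 has made 39% of its change in bond order, and O2-C7 has made 51% of its change in bond order. The two forming and breaking bonds have made 45% of their change in bond order on average, with a synchronicity of 0.86 at the transition state. As for the place of the top along the path, the blind forecast that the transition state would be central holds: the saddle point is central.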